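Start with the groups around the reacting atoms in `O=C(C(F)(F)F)/[CH:8]=[CH:1]\[CH2:6][O:4][CH:7]=[CH2:2]`. C8 carries the trifluoroacetyl group and is double-bonded to C1. C1 is joined to the methylene C6, and C6 is bonded to the ether oxygen O4. On the other side of O4 stands a vinyl group, C7 and its terminal methylene C2. So this is an allyl vinyl ether with a ketone at the end of the allyl part.

The product `O=C(C(F)(F)F)[C@H:8]([CH2:2][CH:7]=[O:4])[CH:1]=[CH2:6]` shows what has to happen. C2-C8 forms, and O4-C6 breaks. C7-O4 rises to a double bond and becomes the aldehyde, while C6-C1 rises to a double bond and becomes the new vinyl group. C2-C7 drops to a single bond, and C1-C8 drops to a single bond. C8 ends up as a stereocentre bearing the ketone, the vinyl group and the chain to the aldehyde.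

At the saddle point the reacting atoms form a ring of six atoms, in a boat shape, with the trifluoroacetyl carbonyl s-cis to the reacting double bond beside it. The saddle point and the minima on both sides were optimised at B3LYP-D3(BJ)/def2-SVP in the gas phase.

How high is the barrier there, and what number does each of the other levels give when applied to those same structures? For the energies, what follows is electronic energy at B3LYP-D3(BJ)/def2-SVP in the gas phase wherever nothing else is named, with each barrier counted from the reactant at its lowest located minimum. For this rearrangement, the barrier in electronic energy above the reactant at its lowest located minimum in the gas phase, always with the saddle point and the minima on both sides as optimised at B3LYP-D3(BJ)/def2-SVP, comes to 33.6 kcal/mol at B3LYP-D3(BJ)/def2-SVP, 37.7 kcal/mol at B3LYP/def2-SVP, 32.0 kcal/mol at B3LYP-D3(BJ)/6-31G(d), 42.0 kcal/mol at M06-2X/6-311+G(d,p), 37.7 kcal/mol at PBE0-D3(BJ)/def2-SVP and 40.6 kcal/mol at ωB97X-D/6-311+G(d,p).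

What does the reaction give back? At the geometry's own level the calculation finds a reaction energy in electronic energy between the separate, relaxed molecules of the two sides at B3LYP-D3(BJ)/def2-SVP in the gas phase that comes to -13.6 kcal/mol. Leaving out the dispersion term, one obtains a reaction energy in electronic energy between the separate, relaxed molecules of the two sides at B3LYP/def2-SVP//B3LYP-D3(BJ)/def2-SVP in the gas phase that comes to -11.2 kcal/mol. With the other small basis set comes a reaction energy in electronic energy between the separate, relaxed molecules of the two sides at B3LYP-D3(BJ)/6-31G(d)//B3LYP-D3(BJ)/def2-SVP in the gas phase that comes to -14.1 kcal/mol. Next is a reaction energy in electronic energy between the separate, relaxed molecules of the two sides at M06-2X/6-311+G(d,p)//B3LYP-D3(BJ)/def2-SVP in the gas phase that comes to -14.2 kcal/mol. Then there is a reaction energy in electronic energy between the separate, relaxed molecules of the two sides at PBE0-D3(BJ)/def2-SVP//B3LYP-D3(BJ)/def2-SVP in the gas phase that comes to -14.8 kcal/mol. The remaining level yields a reaction energy in electronic energy between the separate, relaxed molecules of the two sides at ωB97X-D/6-311+G(d,p)//B3LYP-D3(BJ)/def2-SVP in the gas phase that comes to -15.9 kcal/mol.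

Now the shifts in the barrier, in the same order of levels. Set against B3LYP-D3(BJ)/def2-SVP, B3LYP/def2-SVP//B3LYP-D3(BJ)/def2-SVP raises the barrier, counted from the reactant at its lowest located minimum, by 4.1 kcal/mol, both in electronic energy in the gas phase. Set against B3LYP-D3(BJ)/def2-SVP, B3LYP-D3(BJ)/6-31G(d)//B3LYP-D3(BJ)/def2-SVP lowers the barrier, counted from the reactant at its lowest located minimum, by 1.6 kcal/mol, both in electronic energy in the gas phase. Set against B3LYP-D3(BJ)/def2-SVP, M06-2X/6-311+G(d,p)//B3LYP-D3(BJ)/def2-SVP raises the barrier, counted from the reactant at its lowest located minimum, by 8.3 kcal/mol, both in electronic energy in the gas phase. Set against B3LYP-D3(BJ)/def2-SVP, PBE0-D3(BJ)/def2-SVP//B3LYP-D3(BJ)/def2-SVP raises the barrier, counted from the reactant at its lowest located minimum, by 4.1 kcal/mol, both in electronic energy in the gas phase. Set against B3LYP-D3(BJ)/def2-SVP, ωB97X-D/6-311+G(d,p)//B3LYP-D3(BJ)/def2-SVP raises the barrier, counted from the reactant at its lowest located minimum, by 6.9 kcal/mol, both in electronic energy in the gas phase.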